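The reaction as drawn is `C[C:2]1=[C:3](O)[C:8](=[O:6])[NH:5]C1>>C[C:2]1([C:3](O)=[C:8]=[O:6])C[NH:5]1`. On the reactant side a methyl group sits on C2 and a hydroxyl group on C3, and these two carbons share the ring's carbon-carbon double bond. C8 bears the carbonyl oxygen O6, N5 carries a hydrogen, and an unlabelled methylene carbon links C2 and N5. A class means here the same pattern of bonds that form, break or change their order, between the same elements; its members are steps of two public data sets, computed anew.

The reactant is a five-membered cyclic amide: its ring runs from N5 through C8, C3 and C2 to the methylene carbon and back to N5. The amide link is the bond between N5 and C8, and the hydroxyl-bearing C3 stands directly next to the carbonyl carbon C8. In the reactant, N5 and C2 have no bond between them, and the methylene carbon is the one atom that separates them. In this step N5-C2 forms and N5-C8 breaks, so the nitrogen exchanges the carbonyl carbon for the methyl-bearing carbon as a bonding partner. C3-C2 drops to a single bond, and C8-C3 rises to a double bond. C8-O6 is drawn as a double bond on both sides of the arrow. At the saddle point, four of the five labelled atoms form a ring, and O6 stands outside it. The product holds a new three-membered ring of N5, C2 and the methylene carbon, with N5 still bearing its hydrogen. C2 now bears the methyl group and a side chain through C3, where the hydroxyl group remains, and C3, C8 and O6 make up a ketene unit.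

The geometries come from B3LYP-D3(BJ)/def2-SVP; the barriers, electronic energies in the gas phase, count from the minimum at the reactant end of the path. This step's barrier is 93.7 kcal/mol at B3LYP/def2-SVP and 93.8 kcal/mol at B3LYP-D3(BJ)/def2-SVP: it moves by +0.1 kcal/mol. The class's own record, 181 steps computed alike: a median move of -0.4 kcal/mol, eight of ten from -1.1 kcal/mol to +0.1 kcal/mol: this step lies at the upper edge of that span. The class's median move, -0.4 kcal/mol, is small: what counts on a next step of this class computed alike is the allowance: the barrier at B3LYP/def2-SVP with the median added came within 0.7 kcal/mol of the barrier at B3LYP-D3(BJ)/def2-SVP in eight of ten or more of these steps. For this step too the sum came within the allowance: 93.3 kcal/mol, 0.5 kcal/mol from its barrier at B3LYP-D3(BJ)/def2-SVP; without the median added the miss is 0.1 kcal/mol; this step is itself among the 181 steps counted.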